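`CC(C)/[CH:9]=[S+:3]/[O-:4].FC(F)(F)[C:6]#[CH:5]>>CC(C)[C@H:9]1[S:3][O:4][CH:5]=[C:6]1C(F)(F)F` and `C/[CH:9]=[S+:3]/[O-:4].FC(F)(F)[C:6]#[CH:5]>>C[C@H:9]1[S:3][O:4][CH:5]=[C:6]1C(F)(F)F`.

One class holds both reactions shown: taken from left to right as drawn, either one is a 1,3-dipolar cycloaddition of a sulfine (a thiocarbonyl oxide) to an alkyne.

The single change between the two reactions is the group on C9: an isopropyl group in the isopropyl member, a methyl group in the methyl member. The left-hand side of each reaction holds two separate molecules, a sulfine and an alkyne. In the sulfine, C9 carries one hydrogen and the varied group and is double-bonded to S3; S3 bears a formal positive charge, and O4, bonded to S3, a formal negative charge. In the alkyne, a triple bond joins C6, which carries the trifluoromethyl group, to C5, which carries a hydrogen. The right-hand side of each reaction holds one uncharged molecule with a five-membered ring of C9, S3, O4, C5 and C6. Two new bonds close this ring: C9-C6 forms, and O4-C5 forms. No bond breaks. C9-S3 drops to a single bond, and C6-C5 is a double bond on the right-hand side. The formal charges on S3 and O4 are gone. On both sides of the reaction, the varied group sits directly on C9, an atom whose bonds change: at the carbon end of the sulfine on the left, and on the ring carbon bonded to S3 and C6 on the right.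

The reaction energies compared are electronic ones, for the gas phase; reactants and products keep the structures optimised at B3LYP-D3(BJ)/def2-SVP, at whichever level their energy is computed; lower means further towards the negative; at 1.0 kcal/mol or less apart, two reaction energies are too close to call; right-hand side less left-hand side, taken between the separate, relaxed molecules of the two sides: that is either member's reaction energy. The reaction energies at B3LYP-D3(BJ)/def2-SVP are -75.5 kcal/mol (the isopropyl member) and -73.2 kcal/mol (the methyl member): a difference of 2.3 kcal/mol, and the isopropyl member lies lower. Taken at ωB97M-V/def2-TZVP, the reaction energy is -61.2 kcal/mol in the isopropyl member's case and -59.7 kcal/mol in the methyl member's; the difference comes to 1.5 kcal/mol, and the lower value belongs to the isopropyl member. On paper, the methyl member's reaction forwards and the isopropyl member's backwards add up to an exchange, whose energy is the methyl member's reaction energy less the isopropyl member's. As the level changes, the isopropyl member's reaction energy shifts by +14.3 kcal/mol, the methyl member's by +13.5 kcal/mol; with its sign, the difference is +2.3 kcal/mol before and +1.5 kcal/mol after the change, 0.8 kcal/mol apart. Within the class (566 counted pairs from 461 reactions), the median shift of a reaction energy is 11.6 kcal/mol in size, the median change of a difference 0.6 kcal/mol; eight in ten differences change by 1.8 kcal/mol or less; a lower member is named at B3LYP-D3(BJ)/def2-SVP in 435 pairs; at ωB97M-V/def2-TZVP that member stays lower in 374, gives way in none, and the call is too close in 61; this pair is part of that count. Given a further pair from this class, the difference at ωB97M-V/def2-TZVP can be put equal to the one at B3LYP-D3(BJ)/def2-SVP, a rule that is off by 1.8 kcal/mol or less eight times out of ten; the ranking is kept in 374 of 435 ranked pairs; single reaction energies are shifted at least twice as much, 11.6 kcal/mol against 0.6 kcal/mol in the median; the accuracy of either level is not what these counts test. Carried over unchanged, this pair's difference would be off by 0.8 kcal/mol, within the 1.8 kcal/mol allowed; at B3LYP-D3(BJ)/def2-SVP as at ωB97M-V/def2-TZVP, the lower reaction energy belongs to the isopropyl member.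

How often such an estimate holds was counted on some computed cases of the class; for further cases it may hold less often.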